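How high is the barrier to carrying this amide from one arrangement about its nitrogen to the other? We put the drawing on the board and read it before we touch any energy: `[CH3:7][CH:5]([C:1]([N:3]1[CH2:2]C2(CC(NC(c3cc(-c4ccccc4)no3)=O)C2)[CH2:4]1)=[O:6])C`. The neural network potential OrbMol v2 provided both geometries and energies. We begin at C1, the carbonyl carbon. It holds O6 by its double bond, it holds C5, the central carbon of an isopropyl group that also carries C7, and it holds N3. Now we walk across to N3. That nitrogen sits in an azetidine ring, with C2 and C4 as its ring methylene neighbours, and the far corner of that ring is a spiro carbon shared with a cyclobutane. Out on the cyclobutane hangs a secondary amide leading to an isoxazole with a phenyl group on it. The step is a turn about the bond from carbon to nitrogen in a tertiary amide. The spiro tail rides on the ring, and the isopropyl group rides on C1. C4 and C2 are alike in the drawing, so any gap between the ends comes from the shape of the rest. The drawing leaves us questions for the board. Does N3 keep its shape on the way up? Does the bond C1-N3 respond, and does C1-O6 answer it? Does the isopropyl group sit still? And which end lies higher?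

We follow the ring carbons first. C4 and C2 trade places: C4 is on the side of O6 at the outset, C2 at the finish. The dihedral angle O6-C1-N3-C2 goes from about 160° at the outset to 51° at the top and to about -15° at the finish. The torsion O6-C1-N3-C4 passes from about 15° at the outset to -51° at the top and to about -155° at the finish. At the top C4 and C2 straddle the carbonyl plane and lean toward O6. Our opening questions get their answers here. The sum of the three bond angles at N3 moves from 353° through about 320° at the top to 352°. At the outset C1-N3 is 1.35 Å, at the top 1.44 Å, at the finish 1.36 Å. At the outset C1-O6 is 1.22 Å, at the top 1.20 Å, at the finish 1.22 Å. C1-C5 is 1.52 Å at the outset, 1.51 Å at the top and 1.52 Å at the finish. We turn to the isopropyl group. A turn about C5-C1 comes with the motion: at the outset the torsion angle C7-C5-C1-O6 is about -75°, at the top -9°, at the finish about 85°.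

The last question needs the energies, and a word on where they come from. OrbMol v2 mimics ωB97M-V with def2-TZVPD. We now fix our ruler. The measure is gas-phase electronic energy, from the first minimum. The climb carries a barrier of 13.7 kcal/mol. The barrier rests on a single initial conformer. The finish has a return barrier of 11.3 kcal/mol. The end lies 2.4 kcal/mol above the start. Only one of the two ways over the top was calculated.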